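On first sight the forecaster pictured a concerted skeletal rearrangement in which the formyl carbon would migrate across the oxygen bridge while a three-membered ring would close.

What do the drawn structures require? In `C[C:1](C)=[CH:2]O[CH:8](C)[CH:5]=O`, C1 carries two methyl groups and is double-bonded to C2. C2 is joined to the ether oxygen, and that oxygen is joined to C8, which bears a methyl group and the formyl carbon C5. In `C[CH:8]1O[CH:2]1[C:1](C)(C)[CH:5]=O`, C5 stands on C1, and C2, C8 and the oxygen make up a three-membered ring. C8-C2 forms, C1-C5 forms, C8-C5 breaks, and C1-C2 drops to a single bond.

How hard should this step be? The forecaster reasoned that the product would hold a three-membered ring and a quaternary centre in place of a strong double bond. It argued that this would be no simple shift with good orbital overlap. It concluded that the climb should be a hard one.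

How long should the new bonds be at the transition state? The forecaster expected both to be still long. It reasoned that C1-C5 would be stretched, since C5 would be bridging two centres. It expected C8-C2 to be somewhat shorter, since the ring closure should have to stabilize C8 as C8-C5 departed.

Where along the path should that transition state lie? The forecaster reasoned that partly formed bonds and a product with a three-membered ring would place it centrally.

What does the calculation say of the energy? Barriers are counted from the minimum at the reactant end of the path; unless something else is named they are given in electronic energy, in the gas phase, at M06-2X/def2-TZVP//B3LYP-D3(BJ)/def2-SVP. The step carries a reaction energy of 1.0 kcal/mol in electronic energy between the minima at the two ends of the path at M06-2X/def2-TZVP//B3LYP-D3(BJ)/def2-SVP in the gas phase. The calculation finds a barrier of 72.8 kcal/mol in electronic energy above the minimum at the reactant end of the path at M06-2X/def2-TZVP//B3LYP-D3(BJ)/def2-SVP in the gas phase. The blind forecast of 45.0 kcal/mol for the barrier in electronic energy above the minimum at the reactant end of the path at M06-2X/def2-TZVP//B3LYP-D3(BJ)/def2-SVP in the gas phase lies 27.8 kcal/mol under the calculated value.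

And the new bonds? At the transition state the reacting atoms form a ring of four atoms. The optimised structure has a single imaginary frequency of 904i cm-1. One new bond comes out as C8-C2 measuring 1.85 Å at the transition state. The forecast of 2.05 Å for C8-C2 is 0.20 Å longer than the calculated value. For its partner the computed structure has C1-C5 measuring 1.84 Å. The forecast of 2.20 Å for C1-C5 is 0.36 Å longer than the calculated value. The bond that breaks has C8-C5 measuring 1.53 Å at the reactant end of the path, then C8-C5 measuring 1.98 Å at the transition state.

Now the position of the transition state. Charges are IAO charges and bond orders are Wiberg bond orders in the IAO basis, at B3LYP-D3(BJ)/def2-SVP. Of the two new bonds, C8-C2 stands at 31% of its change in bond order at the transition state, and C1-C5 stands at 57% of its change in bond order. For the bond that breaks, C8-C5 stands at 49% of its change in bond order. The three forming and breaking bonds have made 46% of their change in bond order on average, with a synchronicity of 0.84 at the transition state. The path has a single stage. The blind forecast that the transition state would be central holds: this is a central transition state.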